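The forecaster's first thought on seeing `C/N=[C:6]1\[O:8][CH2:3][CH2:7]1` was that a four-membered ring would come apart into two fragments, `CN=[C:6]=[O:8]` and `[CH2:3]=[CH2:7]`. As drawn, the ring holds C6, O8, C3 and C7, and C6 carries the exocyclic methylimino group. Between reactant and products C6-C7 breaks and C3-O8 breaks. In the products C6 and O8 share a double bond, as do C3 and C7.

The forecaster reasoned that a four-centre reorganisation of this kind would be unfavourable in a symmetric form. It expected an uneven, polar transition state as the consequence. The forecaster argued that the lone pairs on oxygen and the imine nitrogen should help the carbon-oxygen bond to stretch. It pictured negative charge spread over the nitrogen-carbon-oxygen unit, while the methylene carbon next to oxygen would take on partial positive character. The forecaster therefore expected the carbon-oxygen bond to be the more stretched of the two ring bonds at the saddle point, beyond a normal single bond but not broken. The carbon-carbon bond, it thought, would be elongated to a lesser degree. On the barrier, the forecaster reasoned that opening the small ring and the stability of the cumulated product should ease the fragmentation. It also thought that a four-centre process would remain costly, and that a functional of this type would tend to give barriers somewhat on the low side. The forecaster judged both fragments to be only partly formed at the saddle point, with the new pi bonds weak, and so it guessed a central transition state.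

The saddle point and the energies at B97-D3/def2-mSVP are those of the data set of Grambow, Pattanaik and Green: electronic energies in the gas phase, each side as the set optimised it, the molecules of a side together as one complex. The set checked that the motion of the imaginary mode fits the bonds that change and reports no path followed down from the saddle point. Bond orders (Wiberg, IAO basis) and IAO charges are ours, at B3LYP-D3(BJ)/def2-SVP on the set's geometries, as is any energy named at that level.

The geometry comes first, one ring bond at a time. The optimised ring has a C6-C7 distance of 1.52 Å in the reactant, and the saddle point shows a C6-C7 distance of 1.78 Å at the transition state. For this carbon-carbon bond, the forecast of 1.92 Å for C6-C7 came out 0.14 Å too long, which counts as a hit. The other ring bond to ask about is the one between the methylene carbon and oxygen. In the calculation it appears with a C3-O8 distance of 1.47 Å in the reactant, against a C3-O8 distance of 2.22 Å at the transition state. The forecast of 2.10 Å for C3-O8 came out 0.12 Å too short, which counts as a hit.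

Lengths alone do not say what remains of a bond, and the bond orders address that question. On the two breaking bonds: the bond order of C3-O8 at the transition state, 0.23, is smaller than that of C6-C7, 0.58. Expressed as shares of the whole change, C6-C7 has made 41% of its change in bond order at the transition state, and C3-O8 has made 75% of its change in bond order. At the transition state, C3-O8 is further along than C6-C7. The two bonds that gain order are described by a C7-C3 bond order of 1.30 at the transition state and a C6-O8 bond order of 1.48. A single figure for the evenness of all these changes is a synchronicity of 0.70 at the transition state. As to where the saddle point lies between the two sides, the two breaking bonds have made 58% of their change in bond order on average at the transition state. On that question of position, the blind forecast that the transition state would be central holds: this is a central transition state.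

The charges on the two heavy atoms of the new carbonyl unit can be set side by side for the two pictures. The calculation finds O8 with a charge of -0.39 e in the reactant and O8 with a charge of -0.50 e at the transition state. Its neighbour appears as C6 with a charge of 0.34 e in the reactant and as C6 with a charge of 0.44 e at the transition state.

The energies remain. The products, optimised together in one structure, give a reaction energy that comes to -9.9 kcal/mol. For the back reaction the data set yields a reverse barrier above the products' complex that comes to 54.7 kcal/mol. In the forward direction the ring opening has a barrier of 44.9 kcal/mol above the reactant. Set against this height, the blind forecast of 36.0 kcal/mol for the barrier came out 8.9 kcal/mol too low. A second calculation, at the more reliable ωB97M-V/def2-TZVP//B3LYP-D3(BJ)/def2-SVP, gives this step a forward barrier of 57.8 kcal/mol and a reaction energy of -2.9 kcal/mol.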